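What was the forecaster's first thought on seeing `CC[C:8]#[N+:5][CH2-:1].C[C:6](C)=[CH:9]CC#N>>CC[C:8]1=[N:5][CH2:1][C:6](C)(C)[C@H:9]1CC#N`? The forecaster judged the linear chain running from C1 through N5 to C8 to be very reactive. Before you follow that thought any further, read the drawing with me.

As drawn, from left to right, this step is a 1,3-dipolar cycloaddition of a nitrile ylide to an alkene.

Partner A is `[CH2-:1][N+:5]#[C:8]CC`, which bears C1, N5 and C8, and partner B is `C[C:6](C)=[CH:9]CC#N`, which bears C6 and C9. In partner A, C1 is the methylene end with the formal negative charge, N5 carries the formal positive charge, and C8 is triple-bonded to N5 and carries an ethyl group. In partner B, C6 carries two methyl groups and is double-bonded to C9, and C9 carries a methylene group with the cyano group on it. Two new bonds form, C8-C9 and C1-C6, while C9-C6 drops to a single bond and N5-C8 drops from a triple to a double bond. The product, `CCC1=NCC(C)(C)[C@H]1CC#N`, holds a five-membered ring.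

Now back to the forecaster. How high should the climb be? The forecaster argued that a species this reactive should keep the barrier down. It reasoned that the two methyl groups on C6 would cost something. The forecaster expected only a weak pull from the cyano group one saturated carbon away from C9. It concluded that these costs would push the barrier above what the reactivity alone would give.

What about the two forming bonds? The forecaster pictured them out of balance. The forecaster reasoned that C8-C9 would be the bond that advances furthest, at the open carbon C9. The forecaster reasoned that C1-C6 would stay long because the two methyl groups would push the C1 end away. And how would the saddle point look overall? The forecaster argued that forming two new bonds would release a lot of energy. It concluded that the transition state would be early.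

Now open the calculation. What does the saddle point look like? It has a single imaginary frequency of 355i cm-1, and the path runs in one stage.

Start with the bond at C9. The optimised structure has C8-C9 measuring 2.42 Å at the transition state. The forecast of 2.20 Å for C8-C9 turned out 0.22 Å too short.

And the bond at the dimethyl carbon? In the calculation you find C1-C6 measuring 2.44 Å. The forecast of 2.60 Å for C1-C6 turned out 0.16 Å too long.

Put the two side by side: C8-C9 at the transition state, 2.42 Å, and C1-C6, 2.44 Å, are about the same. For scale, take the product, which has C8-C9 measuring 1.53 Å at the product end of the path and C1-C6 measuring 1.56 Å. What does the imaginary mode do with these two bonds? C8-C9 makes up 29% of the stretching of the two forming bonds in the imaginary mode, and C1-C6 makes up 71% of the stretching of the two forming bonds in the imaginary mode.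

To say how far each bond has come, you need bond orders. The charges are IAO charges and the bond orders are of Wiberg's kind, in the IAO basis, at B3LYP-D3(BJ)/def2-SVP. Here you read C8-C9 with a bond order of 0.24 at the transition state and C1-C6 with a bond order of 0.25. What of the bonds already in place? The same structure has C9-C6 with a bond order of 1.60 and C1-N5 with a bond order of 1.42.

As a share of the whole change, C8-C9 stands at 24% of its change in bond order, and C1-C6 stands at 26% of its change in bond order. On average the two forming bonds stand at 25% of their change in bond order. Where does that leave the transition state? The blind forecast that the transition state would be early holds: this is an early transition state. How do the two new bonds compare? At the transition state, C1-C6 and C8-C9 are about equally far along, with a synchronicity of 0.96 at the transition state.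

Take the charges next, on the two ends of partner A. The reactant end has -0.07 e on C8 at the reactant end of the path and -0.30 e on C1. The saddle point has 0.06 e on C8 at the transition state and -0.25 e on C1.

Now the energies. The level is M06-2X/def2-TZVP//B3LYP-D3(BJ)/def2-SVP in the gas phase, the energies are given in electronic energy and a barrier is counted from the separated molecules, unless something else is named. Begin with the overall balance of the step, which is a reaction energy of -73.5 kcal/mol between the separate, relaxed molecules of the two sides, in electronic energy at M06-2X/def2-TZVP//B3LYP-D3(BJ)/def2-SVP in the gas phase.

Which pair of orbitals stands closer? The gap from the HOMO of partner A to the LUMO of partner B at B3LYP-D3(BJ)/def2-SVP, 5.2 eV, is smaller than the gap from the HOMO of partner B to the LUMO of partner A at B3LYP-D3(BJ)/def2-SVP, 7.0 eV.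

What does it cost you to bring each molecule into shape for the saddle point? The electronic distortion energy of partner A at B3LYP-D3(BJ)/def2-SVP in the gas phase, 12.4 kcal/mol, is larger than that of partner B, 7.9 kcal/mol. The two bent molecules then meet with an electronic interaction energy of -17.1 kcal/mol between the two distorted partners at the transition state at B3LYP-D3(BJ)/def2-SVP in the gas phase. The 12.4 kcal/mol of electronic energy to distort partner A, the 7.9 kcal/mol of electronic energy to distort partner B and the electronic interaction energy of -17.1 kcal/mol between them add up to the barrier of 3.2 kcal/mol in electronic energy above the separated molecules at B3LYP-D3(BJ)/def2-SVP in the gas phase.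

So how high is the climb? The calculation gives a barrier that comes to 6.8 kcal/mol above the separated molecules, in electronic energy at M06-2X/def2-TZVP//B3LYP-D3(BJ)/def2-SVP in the gas phase. The blind forecast of 12.0 kcal/mol for the barrier in electronic energy above the separated molecules at M06-2X/def2-TZVP//B3LYP-D3(BJ)/def2-SVP in the gas phase turned out 5.2 kcal/mol too high.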